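Start with what the drawings alone can tell. The nitrile oxide `FC(F)(F)[C:5]#[N+:2][O-:4]` is a chain of C5, N2 and O4, with the trifluoromethyl group on C5, a formal positive charge on N2 and a formal negative charge on O4. The quinone `O=C1C=CC(=O)[CH:9]=[C:1]1Cl` is a six-membered ring with two carbonyl groups and two carbon-carbon double bonds. One of these, C9-C1, has chlorine on C1 and hydrogen on C9. The same molecule, labelled for its other double bond, reads `O=C1C=C(Cl)C(=O)[CH:8]=[CH:3]1`: here C8-C3 has hydrogen at both ends. Each of these four alkene carbons has a carbonyl carbon as a ring neighbour.

What has to be decided? Two things: which double bond reacts, and which way round the nitrile oxide adds to it. Path 4 forms C5-C9 and O4-C1, giving `O=C1C=CC(=O)[C@:1]2(Cl)[O:4][N:2]=[C:5](C(F)(F)F)[C@H:9]12`. Path 3 forms C5-C1 and O4-C9, giving `O=C1C=CC(=O)[C@@:1]2(Cl)[C:5](C(F)(F)F)=[N:2][O:4][C@@H:9]12`. Path 2 forms C5-C8 and O4-C3, giving `O=C1C(Cl)=CC(=O)[C@H:3]2[O:4][N:2]=[C:5](C(F)(F)F)[C@@H:8]12`. Path 1 forms C5-C3 and O4-C8, giving `O=C1C=C(Cl)C(=O)[C@H:8]2[O:4][N:2]=[C:5](C(F)(F)F)[C@@H:3]12`. C9-C1 drops to a single bond on paths 4 and 3, and C8-C3 does so on paths 2 and 1; on all four paths, C5-N2 drops from a triple to a double bond.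

Before any calculation, what might one expect from these drawings alone? The forecaster reasoned that the bond carrying C3 and C8 would be open at both ends. The forecaster expected that the chlorinated bond would suffer repulsion from the chlorine and that it would have to build a quaternary centre at C1. It reasoned that paths 1 and 2 should therefore lie below paths 3 and 4. On the unsubstituted bond, the forecaster thought that the chlorine should make C8 the more electrophilic carbon. The nucleophilic O4 should then seek C8 and the electrophilic C5 should seek C3, which would put path 1 below path 2. On the chlorinated bond, the forecaster argued that O4 on C1 would keep the carbon-carbon bond at C9 and would let the chlorine's lone pairs stabilise positive character at C1. Path 4 should then lie below path 3, and path 3 should have the tallest barrier of the four.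

Barriers are counted from the separated molecules; unless something else is named they are given in electronic energy, in the gas phase, at ωB97M-V/def2-TZVP//B3LYP-D3(BJ)/def2-SVP. On the four heights, the blind forecast that the barriers would rise in the order path 1, path 2, path 4 and path 3 holds as far as the calculation tells them apart: in rising order of the barrier in electronic energy above the separated molecules at ωB97M-V/def2-TZVP//B3LYP-D3(BJ)/def2-SVP in the gas phase: path 1, 10.3 kcal/mol, and path 2, 10.5 kcal/mol, and path 4, 11.1 kcal/mol, about the same; path 3, 14.4 kcal/mol.

How wide is the whole spread? The series covers a range of 4.1 kcal/mol between the lowest and the highest value of the barrier in electronic energy above the separated molecules at ωB97M-V/def2-TZVP//B3LYP-D3(BJ)/def2-SVP in the gas phase in the series. What can be said pair by pair? The barrier in electronic energy above the separated molecules at ωB97M-V/def2-TZVP//B3LYP-D3(BJ)/def2-SVP in the gas phase of path 1 and that of path 2 lie 0.2 kcal/mol apart, which counts as about the same. Path 1 and path 2 lie too close to name a winner. The barrier in electronic energy above the separated molecules at ωB97M-V/def2-TZVP//B3LYP-D3(BJ)/def2-SVP in the gas phase of path 1 and that of path 4 lie 0.8 kcal/mol apart, which counts as about the same. The barrier in electronic energy above the separated molecules at ωB97M-V/def2-TZVP//B3LYP-D3(BJ)/def2-SVP in the gas phase of path 1 lies 4.1 kcal/mol below that of path 3.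

Next question: what do the saddle points look like? At each transition state the reacting atoms form a ring of five atoms. The bond orders are of Wiberg's kind, in the IAO basis, at B3LYP-D3(BJ)/def2-SVP. With that measure in hand, how far have the new bonds come? On path 4 the optimised structure has C5-C9 at 2.11 Å and O4-C1 at 2.48 Å at the transition state of path 4. Here C5-C9 stands at 34% of its change in bond order, and O4-C1 stands at 17% of its change in bond order. At the transition state of path 4, C5-C9 is further along than O4-C1.

Path 3 comes to C5-C1 at 2.15 Å and O4-C9 at 2.26 Å at the transition state of path 3. There C5-C1 stands at 34% of its change in bond order, and O4-C9 stands at 27% of its change in bond order. Path 2 has C5-C8 at 2.17 Å and O4-C3 at 2.35 Å at the transition state of path 2. There C5-C8 stands at 32% of its change in bond order, and O4-C3 stands at 23% of its change in bond order. Path 1 shows C5-C3 at 2.15 Å and O4-C8 at 2.37 Å at the transition state of path 1. There C5-C3 stands at 32% of its change in bond order, and O4-C8 stands at 22% of its change in bond order.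

Where on the way to the products do these saddle points stand? The transition state is early in all four paths.

And the products themselves? In rising order of the reaction energy in electronic energy between the separate, relaxed molecules of the two sides at ωB97M-V/def2-TZVP//B3LYP-D3(BJ)/def2-SVP in the gas phase: path 4, -45.8 kcal/mol, and path 1, -45.0 kcal/mol, and path 2, -44.8 kcal/mol, about the same; path 3, -41.0 kcal/mol.

One more question concerns the method behind the heights. Path 4 has a barrier of 5.6 kcal/mol in electronic energy above the separated molecules at B3LYP-D3(BJ)/def2-SVP in the gas phase on path 4. Path 3 has a barrier of 9.7 kcal/mol in electronic energy above the separated molecules at B3LYP-D3(BJ)/def2-SVP in the gas phase on path 3. Path 2 has a barrier of 5.6 kcal/mol in electronic energy above the separated molecules at B3LYP-D3(BJ)/def2-SVP in the gas phase on path 2. Path 1 has a barrier of 5.3 kcal/mol in electronic energy above the separated molecules at B3LYP-D3(BJ)/def2-SVP in the gas phase on path 1.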